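What exactly is "the barrier" of this step, when one saddle point can be quoted as several different numbers?

Let's start with the groups on the reacting atoms in `FC(F)(F)[C:3]([CH:9]=[CH2:8])=[CH2:1].O=[N+]([O-])/[CH:5]=[CH:2]/C(F)(F)F>>O=[N+]([O-])[C@@H:5]1[CH2:8][CH:9]=[C:3](C(F)(F)F)[CH2:1][C@H:2]1C(F)(F)F`. On the one molecule, C3 carries a trifluoromethyl group. Its neighbours are the methylene end C1 and C9, and C9 leads on to the methylene end C8. On the other molecule, C5 carries the nitro group and C2 carries a trifluoromethyl group, with a double bond between them. C8-C5 forms and C1-C2 forms, so the drawn product holds a six-membered ring. C9-C3 rises to a double bond. C8-C9 drops to a single bond, C3-C1 drops to a single bond and C5-C2 drops to a single bond.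

As drawn, from left to right, this step is a Diels-Alder reaction.

From these structures a forecaster made two guesses. The forecaster reasoned that the trifluoromethyl group on the diene should leave both partners electron poor. It expected a wider frontier-orbital gap and a raised barrier from that. The forecaster judged that turning two pi bonds into two sigma bonds should be strongly favourable. It reasoned that lost conjugation should stand against that gain.

Now for the numbers, and first the convention behind them: unless the sentence names something else, read every energy as electronic energy at ωB97M-V/def2-TZVP on geometries from B3LYP-D3(BJ)/def2-SVP in the gas phase and every barrier as measured from the separated molecules. The calculation gives a 12.0 kcal/mol barrier at ωB97M-V/def2-TZVP//B3LYP-D3(BJ)/def2-SVP in the gas phase, in electronic energy, above the separated molecules. On the height of this climb, the blind forecast of 25.0 kcal/mol for the barrier in electronic energy above the separated molecules at ωB97M-V/def2-TZVP//B3LYP-D3(BJ)/def2-SVP in the gas phase turned out 13.0 kcal/mol too high.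

That is the bare electronic energy, and you can go on from it one kind of energy at a time. Zero-point energy is the vibrational energy that a molecule keeps even in its lowest state. With it, the step has a 13.5 kcal/mol barrier at ωB97M-V/def2-TZVP//B3LYP-D3(BJ)/def2-SVP in the gas phase, in electronic energy with zero-point energy, above the separated molecules. Enthalpy brings a 12.8 kcal/mol barrier at ωB97M-V/def2-TZVP//B3LYP-D3(BJ)/def2-SVP in the gas phase, in enthalpy, above the separated molecules. Passing to free energy, we reach a 27.4 kcal/mol barrier at ωB97M-V/def2-TZVP//B3LYP-D3(BJ)/def2-SVP in the gas phase, in free energy (harmonic, 1 atm), above the separated molecules. The treatment of low modes is the next choice, and it leads to a 28.3 kcal/mol barrier at ωB97M-V/def2-TZVP//B3LYP-D3(BJ)/def2-SVP in the gas phase, in free energy (low modes after Grimme, 1 atm), above the separated molecules. The standard state is the last choice. The harmonic treatment then stands at a 25.5 kcal/mol barrier at ωB97M-V/def2-TZVP//B3LYP-D3(BJ)/def2-SVP in the gas phase, in free energy (harmonic, 1 M), above the separated molecules. The treatment of low modes stands at a 26.4 kcal/mol barrier at ωB97M-V/def2-TZVP//B3LYP-D3(BJ)/def2-SVP in the gas phase, in free energy (low modes after Grimme, 1 M), above the separated molecules.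

Now keep the geometries and change the level of theory. On the geometries optimised at B3LYP-D3(BJ)/def2-SVP, the saddle point's and those of the minima on both sides, the barrier in electronic energy above the separated molecules in the gas phase comes to 4.2 kcal/mol at B3LYP-D3(BJ)/def2-SVP, 8.6 kcal/mol at M06-2X/6-311+G(d,p), 11.3 kcal/mol at M06-2X/def2-TZVP, 8.4 kcal/mol at ωB97X-D/def2-SVP and 12.0 kcal/mol at ωB97M-V/def2-TZVP. Take the shifts in turn: in electronic energy in the gas phase, the change from B3LYP-D3(BJ)/def2-SVP to M06-2X/6-311+G(d,p)//B3LYP-D3(BJ)/def2-SVP raises the barrier, counted from the separated molecules, by 4.4 kcal/mol. Then, in electronic energy in the gas phase, the change from B3LYP-D3(BJ)/def2-SVP to M06-2X/def2-TZVP//B3LYP-D3(BJ)/def2-SVP raises the barrier, counted from the separated molecules, by 7.1 kcal/mol. Finally, in electronic energy in the gas phase, the change from B3LYP-D3(BJ)/def2-SVP to ωB97X-D/def2-SVP//B3LYP-D3(BJ)/def2-SVP raises the barrier, counted from the separated molecules, by 4.2 kcal/mol.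

That leaves the question of where the step leads. The path ends with a reaction energy of -49.4 kcal/mol at ωB97M-V/def2-TZVP//B3LYP-D3(BJ)/def2-SVP in the gas phase, in electronic energy, between the minima at the two ends of the path. The geometry's own level has a reaction energy of -47.0 kcal/mol at B3LYP-D3(BJ)/def2-SVP in the gas phase, in electronic energy, between the minima at the two ends of the path. The step also has a reaction energy of -56.4 kcal/mol at ωB97M-V/def2-TZVP//B3LYP-D3(BJ)/def2-SVP in the gas phase, in electronic energy, between the separate, relaxed molecules of the two sides. The blind forecast of -34.0 kcal/mol for the reaction energy in electronic energy between the separate, relaxed molecules of the two sides at ωB97M-V/def2-TZVP//B3LYP-D3(BJ)/def2-SVP in the gas phase turned out 22.4 kcal/mol too high.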